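What has to be made and what has to be broken when these two molecules react: `O=[C:1]=[CH:8]Cl.C[C:5](C)=[C:7]=O>>C[C:5]1(C)[C:1](=O)[C@@H:8](Cl)[C:7]1=O`?

As drawn, from left to right, this step is a [2+2] cycloaddition of two ketenes to a cyclobutane-1,3-dione.

Two bonds have to be made, C8-C7 and C1-C5, and no bond has to break outright. Two double bonds give up one bond each: C8-C1 drops to a single bond, and C5-C7 drops to a single bond.

Take the two molecules in turn. The one on the left, `O=[C:1]=[CH:8]Cl`, is chloroketene. Its atom C1 carries two double bonds, one to oxygen and one to C8, and has no further neighbour. C8 bears one hydrogen and one chlorine. The one on the right, `C[C:5](C)=[C:7]=O`, is dimethylketene. Its atom C7 likewise carries two double bonds, one to oxygen and one to C5, and C5 bears two methyl groups.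

Now pair the atoms. The new bond C8-C7 joins the chlorine-bearing carbon of chloroketene to the carbonyl carbon of dimethylketene. The new bond C1-C5 joins the carbonyl carbon of chloroketene to the carbon with the two methyl groups of dimethylketene. Each of C1, C8, C5 and C7 takes on one new single bond and gives up one bond of a double bond, and the count of bonds at each of these carbons stays at four. The carbon-oxygen double bonds take no part: oxygen is doubly bonded to C1 and to C7 on both sides of the arrow.

New in the product, `C[C:5]1(C)[C:1](=O)[C@@H:8](Cl)[C:7]1=O`, is a four-membered ring of carbon atoms, in which C1 and C7 are each bonded to both C8 and C5.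

B3LYP-D3(BJ)/def2-SVP, gas phase, for energies, geometries and harmonic frequencies alike; in this class two molecules meet at the saddle point, and both barriers count from the separated molecules. The energy that vibrations keep at absolute zero, the zero-point energy, differs between starting point and saddle point: that difference is added. A correction of +0.6 kcal/mol leads from 18.0 kcal/mol in electronic energy to 18.6 kcal/mol with zero-point energy. Over 99 counted reactions of the class: a median of +1.2 kcal/mol, +0.7 kcal/mol to +1.7 kcal/mol for four in five. A margin of 0.5 kcal/mol around the electronic barrier plus 1.2 kcal/mol took in at least four in five of these reactions: keep it for a further reaction. Here: 18.0 kcal/mol plus 1.2 kcal/mol makes 19.2 kcal/mol, against 18.6 kcal/mol computed: 0.6 kcal/mol apart, outside the margin.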